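Bonds to make and break, labels as in `c1cc([N+:6]([CH-:7][CH:3]=[CH2:4])=[CH2:1])ccn1>>c1cc([N:6]2[CH:7]=[CH:3][CH2:4][CH2:1]2)ccn1`: C1-C4 is the one to make, and no bond has to break outright. As drawn, from left to right, this step is a 1,5-electrocyclisation of a C-vinyl azomethine ylide.

Start with the reactant. N6 is the hub: it carries the formal plus charge and three substituents, namely a pyridine ring bonded through the ring carbon opposite the ring nitrogen, the methylene carbon C1 joined by a double bond, and C7. C7 carries the formal minus charge and one hydrogen, and it is bonded to N6 and C3. C3 bears one hydrogen and is double-bonded to the terminal methylene carbon C4. The reacting chain thus runs C1, N6, C7, C3, C4: five atoms, with C1 and C4 as its unbonded ends. C1 and C4 bear two hydrogens each, and no further group sits on any reacting atom except the pyridine ring on N6. None of the bonds in that ring changes between the two drawings, and its ring nitrogen is uncharged on both sides.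

Closing C1-C4 joins the two ends of the chain. N6-C1 drops to a single bond, C3-C4 drops to a single bond, and C7-C3 rises to a double bond. The product `[CH:3]1=[CH:7][N:6](c2ccncc2)[CH2:1][CH2:4]1` is a neutral five-membered ring of N6, C7, C3, C4 and C1 with C7-C3 as its one double bond; both formal charges are gone, and the pyridine ring on N6 stands outside the new ring.

Geometries from B3LYP-D3(BJ)/def2-SVP; on them electronic energies in the gas phase, barriers from the reactant at its lowest located minimum. Between B3LYP-D3(BJ)/def2-SVP and ωB97M-V/def2-TZVP this step's barrier moves by -1.5 kcal/mol: from 8.2 kcal/mol to 6.7 kcal/mol. For that change the class's median is -1.6 kcal/mol over 93 steps computed alike; eight of ten lie between -1.9 kcal/mol and -0.6 kcal/mol; this step lies inside that span. A next step of this class computed alike: its barrier at B3LYP-D3(BJ)/def2-SVP plus the class's median, give or take 1.0 kcal/mol, is what to expect at ωB97M-V/def2-TZVP: it held in eight of ten or more of these steps. For this step the sum is 6.6 kcal/mol and the barrier at ωB97M-V/def2-TZVP 6.7 kcal/mol: 0.1 kcal/mol apart, within the allowance; without the median added the miss is 1.5 kcal/mol; this step is itself among the 93 steps counted.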